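`[CH2:1]1[CH2:7][CH2:2][C@@H:5]([CH2:4]C)[N:6]([C:3](c2ccc(NC(=O)c3ccc(cc3Cl)Cl)cc2)=[O:9])[CH2:8]1`

I start with the neighbours. An ethyl chain hangs on C5, with C4 as its first carbon. An amide carbonyl sits on N6, with C3 bonded to O9, and C3 carries a benzene ring. That ring leads on through a second amide to a dichlorinated benzene ring. I draw the whole thing: `[CH2:1]1[CH2:7][CH2:2][C@@H:5]([CH2:4]C)[N:6]([C:3](c2ccc(NC(=O)c3ccc(cc3Cl)Cl)cc2)=[O:9])[CH2:8]1`. Both energies and geometries were taken from OrbMol v2, which is a neural network potential. Now I trace the moving part. It is the ring C5-C2-C7-C1-C8-N6. C5 is its one stereocentre and keeps a single hydrogen. N6 bonds to C5, C8 and C3. C2, C7, C1 and C8 are plain methylene carbons, and they carry no groups. The motion is a piperidine ring passing out of its chair. The ethyl chain and the carbonyl stand on bonded ring atoms, C5 and N6. I want to see how they share that corner as the ring moves. The long aromatic arm lies well out from the ring, beyond C3.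

The drawing leaves a lot open. Which way does C4 point in the chair? What shape does the ring reach at the far minimum? Does N6 stay pyramidal or go flat on the way? Does the carbonyl stay in line with N6, or does it turn? How deep is the ring's pucker at each point? How high is the climb, and where does it end?

I take these in order. In the chair, C4 on C5 is axial. A chair with an axial group need not be the lower of the ring's two chairs. The two minima are a chair and a twist-boat. The total of the bond angles around N6 goes from about 355° in the chair to 358° at the saddle and to about 360° in the twist-boat. At the saddle point the twist about N6-C3 (zero when flat) comes to about 20°. In the chair the ring's puckering amplitude is 0.55 Å, at the transition state 0.55 Å, in the twist-boat 0.71 Å. The potential was built to copy ωB97M-V in def2-TZVPD. I turn to the energies. Gas-phase electronic energy is meant, counted from the starting form. The climb costs a barrier of 9.1 kcal/mol. The path began from one starting conformer. The second minimum sits 6.5 kcal/mol above the first. I also note a return barrier of 2.6 kcal/mol. This is the first leg of a ring inversion; the way on to the other chair was not computed.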